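Before trusting any number, a sceptic lists what the drawing itself can vouch for. The reaction as drawn is `[C-:3]#[O+:9].[H]/N=C1/C[NH:1]/[C:5]1=N/[H]>>[H]/N=C1/C[NH:1][C:3](=[O:9])/[C:5]1=N/[H]`. One partner, `[C-:3]#[O+:9]`, is carbon monoxide: C3 carries a formal negative charge, O9 a formal positive charge, and the two atoms are joined by a triple bond. The other partner, `[H]/N=C1/C[NH:1]/[C:5]1=N/[H]`, is a ring of four atoms. N1 carries a hydrogen and is joined to C5 and to a methylene carbon. C5 carries an imine group, and the ring carbon next to it carries a second imine group. The product, `[H]/N=C1/C[NH:1][C:3](=[O:9])/[C:5]1=N/[H]`, has a ring of five atoms, with C3 standing between N1 and C5 and O9 joined to C3 by a double bond. Both imine groups and the methylene group appear unchanged on both sides of the arrow.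

So the bond changes can be read straight off the page. C3-C5 forms, N1-C3 forms, and N1-C5 breaks: two bonds form and one breaks. C3-O9 is drawn triple on one side and double on the other. In the transition state, N1, C3 and C5 form a ring of three atoms, and C3-O9 lies outside that ring.

That much is drawing, and the open questions start here. How high is the barrier? Where on the path does the transition state lie? Do the three bonds change together, or one after the other? Answers to these have to come from the calculation. Its terms come with it: the level is B3LYP-D3(BJ)/def2-SVP in the gas phase and the energies are given in electronic energy, unless something else is named; a barrier is counted from the complex of the two partners. One more term needs fixing: by bond order is meant the Wiberg bond order in the IAO basis.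

On the climb, the atoms to watch are N1, C3 and C5. How close does C3 stand to each of the two ring atoms, and how long is N1-C5 at that stage? 26% into the stretch of the path in which the bonds change, the electronic energy at B3LYP-D3(BJ)/def2-SVP in the gas phase stands at 36.3 kcal/mol above the complex of the two partners; C3-C5 is 2.05 Å long (bond order 0.17), N1-C3 is 2.02 Å long (0.27), N1-C5 is 1.50 Å long (0.92).

Next comes the top of the climb, and a sceptic wants its place and its height. The transition state comes at 53% of the stretch of the path in which the bonds change. The climb to it comes out as a 61.3 kcal/mol barrier in electronic energy above the complex of the two partners at B3LYP-D3(BJ)/def2-SVP in the gas phase. Beside it stands a 68.1 kcal/mol barrier in electronic energy above the complex of the two partners at ωB97M-V/def2-TZVP//B3LYP-D3(BJ)/def2-SVP in the gas phase.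

Is there anything on the way up that divides the path into parts? The path has a single stage. And how far have the bond changes come at the top? Judged by how far the bond changes have come, the transition state is central.

The question of sequence needs a mark for each bond on its own. C3-C5 reaches half of its change at 46% of the stretch of the path in which the bonds change, N1-C3 reaches half of its change at 50% of that stretch, and N1-C5 reaches half of its change at 56% of that stretch. How do C3-C5 and N1-C5 stand against each other at the transition state? At the transition state, N1-C5 is less advanced than C3-C5.

Past the top, the thing to check is what is left of N1-C5, and what the two new bonds look like by then. 76% into the stretch of the path in which the bonds change, the electronic energy at B3LYP-D3(BJ)/def2-SVP in the gas phase stands at 33.5 kcal/mol above the complex of the two partners; C3-C5 is 1.60 Å long (bond order 0.84), N1-C3 is 1.50 Å long (0.97), N1-C5 is 1.88 Å long (0.21). At 76% of that stretch the path is not yet at its end: the energy there lies 68.5 kcal/mol above the minimum at the product end of the path. The calculation finds a reaction energy in electronic energy between the minima at the two ends of the path at B3LYP-D3(BJ)/def2-SVP in the gas phase that comes to -35.0 kcal/mol. B3LYP-D3(BJ)/def2-SVP puts this step's reaction energy too low: on the same geometries ωB97M-V/def2-TZVP gives -26.6 kcal/mol.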